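A: In `CC(C)(C)[C:4]1=[C:9](Cl)[CH2:8][S:1](=O)(=O)[CH2:2]1>>CC(C)(C)[C:4]([C:9](Cl)=[CH2:8])=[CH2:2].O=[S:1]=O` two bonds have to break, C8-S1 and C2-S1, and no pair of atoms that is unbonded in the reactant ends up bonded.

B: What becomes of the carbons once sulfur has left them?

A: C2, C4, C9 and C8 stay joined as one chain. C8-C9 rises to a double bond. C4-C2 rises to a double bond. C9-C4 drops to a single bond.

B: Take me round the ring as drawn. How many atoms does it have?

A: Five: S1, C2, C4, C9 and C8 in that order, with C8 joined back to S1. S1 also carries two oxygens, each double-bonded to it, and C2 and C8 are both methylene carbons.

B: Where are the substituents?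

A: C4 bears the tert-butyl group and C9 bears the chlorine, and these two carbons share the ring's one double bond. Neither substituent stands on a carbon bonded to sulfur.

B: Are the two carbon-sulfur bonds alike as drawn?

A: They differ in their neighbours. C8 is joined to the chlorine-bearing C9, while C2 is joined to the tert-butyl-bearing C4.

B: And what comes out at the end?

A: One reactant gives two products. S1 leaves with both its oxygens as `O=S=O`, and the carbon chain remains as the diene `[CH2:8]=[C:9](Cl)[C:4](=[CH2:2])C(C)(C)C`. C2 and C8 are its two methylene ends, and C4 and C9 keep their substituents.

B: How high is the barrier to that step?

A: Each number in a solvent rests on single points at the gas-phase geometries, in electronic energy at B3LYP-D3(BJ)/def2-SVP, and is set against the gas phase; the barrier is counted from the minimum at the reactant end of the path; up to 0.5 kcal/mol counts as about the same.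

B: The calculation gives a barrier of 21.9 kcal/mol in the gas phase.

A: In acetonitrile the conductor-like model raises the barrier by 1.4 kcal/mol and SMD raises it by 1.7 kcal/mol.

B: In toluene the conductor-like model raises the barrier by 0.9 kcal/mol and SMD raises it by 1.1 kcal/mol.

A: In the conductor-like model the barrier comes out about the same in acetonitrile and in toluene: 0.5 kcal/mol apart.

B: Charges are IAO charges.

A: The labelled atoms are S1 and the ring carbons C2, C4, C9 and C8 as drawn: C8-S1 and C2-S1 break, C8-C9 and C4-C2 each rises to a double bond, and C9-C4 drops to a single bond.

B: At the transition state the labelled atoms bear 0.69 e less charge, signs aside, than at the reactant end of the path.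

A: Of every 100 steps computed alike whose labelled atoms bear over 0.10 e less charge, signs aside, at the transition state, acetonitrile in the conductor-like model lowers the barrier in 31, leaves it about the same in 36 and raises it in 33: this step is one of the 33 with the higher barrier; in SMD acetonitrile raises this step's barrier. This step's gas-phase barrier is better taken from ωB97M-V/def2-TZVP, which on the same geometries gives 36.9 kcal/mol.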